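`C=C[C:1]#[N+:6][O-:9].O=C1CC[CH:5]=[C:3]1Br>>C=C[C:1]1=[N:6][O:9][C@:3]2(Br)C(=O)CC[C@H:5]12`

`C=C[C:1]#[N+:6][O-:9].CO[C:3]1=[CH:5]CCC1=O>>C=C[C:1]1=[N:6][O:9][C@@:3]2(OC)C(=O)CC[C@@H:5]12`

Read from left to right, both reactions drawn here are of one class: each is a 1,3-dipolar cycloaddition of a nitrile oxide to an alkene.

The bromo member carries a bromine atom on C3 of its ring ketone, and the methoxy member carries a methoxy group on that same atom; nothing else in the two drawings differs. The nitrile oxide is the same in both: its carbon C1 bears a vinyl group, and the drawing puts a positive charge on N6 and a negative charge on O9. The alkene in each member is a cyclopentenone, a five-membered ring in which C3 and C5 share the double bond. C3 is bonded to the ketone carbon, while C5 bears one hydrogen and is bonded to a ring methylene.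

Two bonds form in each reaction: C1-C5 and O9-C3. C5-C3 drops to a single bond, and C1-N6, drawn triple in the nitrile oxide, is drawn double in the product. The changed group sits directly on a reacting atom: C3 takes the new bond to O9 and keeps its bromine or methoxy group. Each product has a new five-membered ring of C1, N6, O9, C3 and C5, which shares C3 and C5 with the cyclopentanone ring, and the vinyl group stays on C1.

The zero of both barriers is the separated molecules; gaps of 1.0 kcal/mol or less are left uncalled; electronic energy and the gas phase hold for every barrier here; the energies at both levels rest on the geometries optimised at B3LYP-D3(BJ)/def2-SVP.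

At M06-2X/def2-TZVP the barrier is 16.9 kcal/mol for the bromo member and 13.9 kcal/mol for the methoxy member; the gap is 3.0 kcal/mol, and the lower barrier is the methoxy member's.

At ωB97M-V/def2-TZVP one finds a barrier of 14.1 kcal/mol for the bromo member and of 11.5 kcal/mol for the methoxy member: the methoxy member has the lower one, by 2.6 kcal/mol.

The barriers move by -2.8 kcal/mol for the bromo member and by -2.4 kcal/mol for the methoxy member between M06-2X/def2-TZVP and ωB97M-V/def2-TZVP; taken as the methoxy member's barrier less the bromo member's, the gap is -3.0 kcal/mol at M06-2X/def2-TZVP and -2.6 kcal/mol at ωB97M-V/def2-TZVP, a move of 0.4 kcal/mol.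

For the 865 pairs counted in this class, which 961 reactions make up, a barrier's move has a median size of 3.1 kcal/mol, a gap's move one of 0.2 kcal/mol, and eight of ten gaps move by no more than 0.6 kcal/mol; the order that is called at M06-2X/def2-TZVP, in 479 pairs, stands at ωB97M-V/def2-TZVP in 462, is turned round in none and is too close to call in 17; the count holds this pair too.

If a further pair of this class is in question, the estimate of the gap at ωB97M-V/def2-TZVP is the gap at M06-2X/def2-TZVP, to within 0.6 kcal/mol in eight cases of ten; a single barrier is another matter: its median move, 3.1 kcal/mol, is at least twice the gap's, 0.2 kcal/mol; none of these numbers says how accurate either level is.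

For this pair the gap's move is 0.4 kcal/mol: within the 0.6 kcal/mol of eight in ten; and the order stands: the lower barrier is the methoxy member's at M06-2X/def2-TZVP and at ωB97M-V/def2-TZVP.

How often such an estimate holds was counted on some computed cases of the class; for further cases it may hold less often.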